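`[H]/N=C/[C:1](=C)[C:4](=C)/[C-:6]=[O+:8]/[H]`

Which bonds have to be made and broken among C1, C4 and C6 in `[H]/N=C/[C:1](=C)[C:4](=C)/[C-:6]=[O+:8]/[H]>>[H]/N=C/[C:1](=C)[C:6]([OH:8])=[C:4]=C`? What changes in this step is this: a carbon-carbon bond forms, a carbon-carbon bond breaks, a carbon-carbon single bond becomes a double bond and a carbon-oxygen double bond becomes a single bond; the class of this step holds steps that start from one molecule, taken from a public data set and computed anew, that share one pattern of such changes with it. In the steps of one class the same bonds change and the same ones share an atom; the members have at most 10 non-hydrogen atoms.

Which labelled atoms carry each change? C6-C1 forms and C4-C1 breaks. C6-C4 rises to a double bond, and C6-O8 drops to a single bond.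

What does the reactant hold at these atoms? It is a single open-chain molecule with no ring. C1 bears a methylene end by a double bond and the carbon of an imine group, whose nitrogen carries one hydrogen. C4 bears a second methylene end by a double bond and stands by single bonds to both C1 and C6. C6 has no hydrogen, carries a formal negative charge and is double-bonded to O8. O8 carries a formal positive charge and one hydrogen.

What is new in the product? C6 now bears C1, a hydroxyl group with O8, and a double bond to C4. C4 stands between two double bonds, to C6 and to its methylene end, an allene unit. The formal charges are gone.

What ring appears on the way? At the saddle point C1, C4 and C6 form a ring of three atoms, and O8 lies outside it.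

Counted from the minimum at the reactant end of the path: electronic energies, gas phase, geometries from B3LYP-D3(BJ)/def2-SVP throughout.

This step's barrier is 30.4 kcal/mol at M06-2X/def2-TZVP and 33.7 kcal/mol at ωB97M-V/def2-TZVP: it moves by +3.3 kcal/mol. In its class, 62 steps computed alike, the same change comes to +1.8 kcal/mol in the median and to between +1.2 kcal/mol and +3.1 kcal/mol in eight of ten: this step lies over the upper end of that span. The barrier at ωB97M-V/def2-TZVP of a next step computed alike is estimated by its barrier at M06-2X/def2-TZVP with the class's median added, give or take 1.3 kcal/mol: eight of ten or more of the counted steps lay inside. Left as it stands, this step's 30.4 kcal/mol at M06-2X/def2-TZVP lies 3.3 kcal/mol from its barrier at ωB97M-V/def2-TZVP; once the median is added the distance is 1.5 kcal/mol (the sum: 32.2 kcal/mol): outside the allowance. This step belongs to the 62 steps counted.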